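In the drawing `C[C:6]#[N+:4][CH2-:8].C[C:2]#[C:7]c1ccccc1F>>C[C:6]1=[N:4][CH2:8][C:7](c2ccccc2F)=[C:2]1C`, C6 carries a methyl group and is triply bonded to N4, which also bears the methylene end C8; on the other molecule, C2 carries a methyl group and C7 a phenyl ring with a fluorine on the ring carbon next to the point of attachment. The step drawn here, read from left to right, is a 1,3-dipolar cycloaddition of a nitrile ylide to an alkyne.

The left side holds two separate molecules. The nitrile ylide is a chain of three heavy atoms, C6, N4 and C8, drawn with a formal positive charge on N4 and a formal negative charge on C8. The alkyne has its triple bond between C2 and C7, and neither of these carbons bears a hydrogen. The right side holds one molecule, uncharged as drawn, built on a five-membered ring with one nitrogen. Two bonds are new: C6-C2 joins the two methyl-bearing carbons, and C8-C7 joins the methylene carbon to the aryl-bearing carbon. No bond between two atoms is gone. C2-C7 is drawn double in the product, and the carbon-nitrogen triple bond of the ylide is likewise drawn double there. C8 stands in the ring as a methylene group between N4 and C7.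

A reaction energy is the difference between the separate, relaxed molecules of the two sides; one set of geometries, optimised at B3LYP-D3(BJ)/def2-SVP, serves both levels; all energies are electronic energies in the gas phase. At B3LYP-D3(BJ)/def2-SVP this step's reaction energy is -91.3 kcal/mol; at ωB97M-V/def2-TZVP it is -95.4 kcal/mol; the shift is -4.1 kcal/mol. Among the 296 steps counted for this class, shifts run from -4.5 kcal/mol to -2.2 kcal/mol in eight cases of ten, with a median of -2.9 kcal/mol; this step is among those counted and lies inside that span. Given a further step of the class, its reaction energy at B3LYP-D3(BJ)/def2-SVP less 2.9 kcal/mol stands for the one at ωB97M-V/def2-TZVP, give or take 1.6 kcal/mol, as far as that span reaches from the median; what the margin covers is the shift's spread among the counted steps, not the error of either level. For this step the rule yields -91.3 kcal/mol less 2.9 kcal/mol, that is -94.2 kcal/mol; at ωB97M-V/def2-TZVP the calculation gives -95.4 kcal/mol, a gap of 1.2 kcal/mol, inside the margin.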